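Let us start with what is on the board: `O=[c:4]1[o:8][n:7][c:1](-[c:5]2cccnc2)[o:2]1` is a five-membered ring carrying a pyridyl group. C1 bears that group through C5 and stands between O2 and N7. C4 carries the carbonyl oxygen outside the ring and stands between O2 and O8, and N7 is joined directly to O8.

Comparing the two sides, C4-O2, N7-O8 and C5-C1 break, while C5-N7 forms. C1-O2 and O8-C4 each rise to a double bond. C4 leaves with O8 as carbon dioxide, and the pyridyl group ends up on N7 of the isocyanate `O=C=Nc1cccnc1`.

What should we expect from the structures alone? A forecaster reasoned that a fragile nitrogen-oxygen bond in an oxygen-rich ring should give way to carbon dioxide and a conjugated heterocumulene. It reasoned that this exchange should run downhill even in electronic energy. The forecaster thought the climb would be governed by cleavage of N7-O8 and of C4-O2. It argued that both would have to give way before the migration and the forming carbon dioxide could pay back. It expected the electron-poor pyridyl group to slow the migration slightly.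

Now we need energies. Unless something else is named, an energy here is an electronic energy at ωB97M-V/def2-TZVP on geometries from B3LYP-D3(BJ)/def2-SVP in the gas phase, and a barrier is counted from the reactant at its lowest located minimum. On that convention the calculation finds a 44.9 kcal/mol barrier in electronic energy above the reactant at its lowest located minimum at ωB97M-V/def2-TZVP//B3LYP-D3(BJ)/def2-SVP in the gas phase. For the barrier, the blind forecast of 33.0 kcal/mol for the barrier in electronic energy above the reactant at its lowest located minimum at ωB97M-V/def2-TZVP//B3LYP-D3(BJ)/def2-SVP in the gas phase was 11.9 kcal/mol too low. Across the whole reaction the calculation arrives at a -38.7 kcal/mol reaction energy in electronic energy between the separate, relaxed molecules of the two sides at ωB97M-V/def2-TZVP//B3LYP-D3(BJ)/def2-SVP in the gas phase. The blind forecast of -42.0 kcal/mol for the reaction energy in electronic energy between the separate, relaxed molecules of the two sides at ωB97M-V/def2-TZVP//B3LYP-D3(BJ)/def2-SVP in the gas phase was 3.3 kcal/mol too low.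

Where does the count start? The path offers a starting point of its own, which yields a 44.9 kcal/mol barrier in electronic energy above the minimum at the reactant end of the path at ωB97M-V/def2-TZVP//B3LYP-D3(BJ)/def2-SVP in the gas phase.

Next we keep the geometries and vary the method. The barrier in electronic energy above the reactant at its lowest located minimum in the gas phase, always with the saddle point and the minima on both sides as optimised at B3LYP-D3(BJ)/def2-SVP, comes to 42.2 kcal/mol at B3LYP-D3(BJ)/def2-SVP, 37.9 kcal/mol at B3LYP-D3(BJ)/def2-TZVP, 45.8 kcal/mol at ωB97X-D/def2-TZVP and 44.9 kcal/mol at ωB97M-V/def2-TZVP. Staying with the same functional, set against B3LYP-D3(BJ)/def2-SVP, B3LYP-D3(BJ)/def2-TZVP//B3LYP-D3(BJ)/def2-SVP lowers the barrier, counted from the reactant at its lowest located minimum, by 4.4 kcal/mol, both in electronic energy in the gas phase. Moving to a different functional, set against B3LYP-D3(BJ)/def2-SVP, ωB97X-D/def2-TZVP//B3LYP-D3(BJ)/def2-SVP raises the barrier, counted from the reactant at its lowest located minimum, by 3.5 kcal/mol, both in electronic energy in the gas phase.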